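For the step `C/[C:2](=[CH:3]\O)[C:4](C)(O)[CH:7]=O>>C[C:2]1([CH:7]=O)[CH:3](O)[C:4]1(C)O`, which bonds change, and where does its barrier stand among the steps of its class? By its class are meant the steps of two public data sets, computed anew, that share its pattern of bonds formed, broken and changed in order between the same elements.

The bonds to be made are C4-C3 and C2-C7, the bond to be broken is C4-C7, and C2-C3 drops to a single bond. Two bonds form and one breaks, all of them between carbon atoms. The reactant `C/[C:2](=[CH:3]\O)[C:4](C)(O)[CH:7]=O` is a neutral open-chain molecule with no ring, and it holds an enol and an aldehyde. C3 is the enol carbon: it carries one hydrogen and a hydroxyl group, and a double bond joins it to C2. C2 carries a methyl group and has a single bond to C4. C4 has no hydrogen: it carries a methyl group and a hydroxyl group, and it is also bonded to C7, the carbon of the formyl group. C7 carries one hydrogen and a doubly bonded oxygen. C2 and C4 are neighbours on both sides of the arrow, and no bond to oxygen or hydrogen is among the bonds that change, so reactant and product are isomers. At the saddle point the reacting atoms form a ring of four atoms. The formyl group passes from C4 to C2. The product `C[C:4]1(O)[CH:3](O)[C:2]1(C)[CH:7]=O` is a neutral molecule with a new three-membered carbon ring made of C2, C3 and C4. In it C2 bears the methyl group and the formyl group, C3 its hydrogen and hydroxyl group, and C4 its methyl and hydroxyl groups.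

Electronic energies in the gas phase, barriers from the minimum at the reactant end of the path; both levels on geometries from B3LYP-D3(BJ)/def2-SVP. Between B3LYP/def2-SVP and B3LYP-D3(BJ)/def2-SVP this step's barrier moves by +0.1 kcal/mol: from 70.4 kcal/mol to 70.5 kcal/mol. For that change the class's median is -0.5 kcal/mol over 256 steps computed alike; eight of ten lie between -1.8 kcal/mol and +0.2 kcal/mol; this step lies inside that span. The class's median move, -0.5 kcal/mol, is small: what counts on a next step of this class computed alike is the allowance: the barrier at B3LYP/def2-SVP with the median added came within 1.3 kcal/mol of the barrier at B3LYP-D3(BJ)/def2-SVP in eight of ten or more of these steps. For this step the sum is 69.9 kcal/mol and the barrier at B3LYP-D3(BJ)/def2-SVP 70.5 kcal/mol: 0.6 kcal/mol apart, within the allowance; taken as it is, the barrier at B3LYP/def2-SVP misses that at B3LYP-D3(BJ)/def2-SVP by 0.1 kcal/mol; this step is one of the 256 steps counted.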